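The forecaster thought at once of a double hydrogen hand-over round a ring of six atoms. It pictured one hydrogen going as a hydride-like atom and the other as a proton-like atom. Before the rest of that reasoning, here is what the drawings themselves say.

The reactants are acetic acid, `C[C:3](O)=[O:8]`, and isobutane, `C[CH:5](C)[CH3:4]`. The products are the alkene `C[C:5](C)=[CH2:4]` and the diol `C[CH:3](O)[OH:8]`. Between the two sides C5-H5 breaks and C4-H4 breaks. H5-C3 forms and H4-O8 forms. C5-C4 rises to a double bond, and C3-O8 drops to a single bond. The six reacting atoms, C3, O8, H4, C4, C5 and H5, make up the ring at the saddle point. C5 carries two methyl groups besides C4, and C3 carries a methyl group and a hydroxyl group.

The forecaster reasoned that taking two hydrogens off a saturated alkane should cost a great deal of energy. It argued that turning the acid's carbonyl group into a diol would add further cost, since the acid group would give up a stabilisation that the diol lacks. The methyl groups on the tertiary carbon were expected to help somewhat, by steadying positive character there and by stabilising the alkene. The hydroxyl group on the carbonyl carbon was expected to make that carbon a poorer taker of hydride than an aldehyde carbon, which should push the barrier up. From so costly a step the forecaster concluded that the transition state would lie late and look like the products. Both breaking bonds to hydrogen should then be strongly stretched. The forecaster thought the hydride would be the more advanced of the two transfers, because the tertiary carbon should let go more readily, so it guessed the greater stretch for the bond at the tertiary carbon.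

Now the geometry of the saddle point. The calculation gives 1.23 Å for H5-C3 and 1.28 Å for H4-O8 and 1.52 Å for C5-H5 and 1.33 Å for C4-H4 at the transition state. On the two breaking bonds: C4-H4 at the transition state, 1.33 Å, is shorter than C5-H5, 1.52 Å.

A length alone does not tell what share of a bond is left, and for that a second kind of number is needed: bond orders are Wiberg bond orders in the IAO basis and charges are IAO charges, at B3LYP-D3(BJ)/def2-SVP on the data set's geometries. On the hydride side, H5-C3 has made 67% of its change in bond order at the transition state, and C5-H5 has made 67% of its change in bond order. On the proton side, H4-O8 has made 47% of its change in bond order, and C4-H4 has made 50% of its change in bond order. Set against each other, at the transition state, H5-C3 is further along than H4-O8. Over the whole ring, the four forming and breaking bonds have made 58% of their change in bond order on average at the transition state. The two bonds that only change their order show up as C5-C4 with a bond order of 1.33 and C3-O8 with a bond order of 1.25. The charges tell how hydride-like and proton-like the two hydrogens are: the calculation gives a charge of 0.08 e on H5 and a charge of 0.24 e on H4.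

That leaves the energies, and the convention comes before them: the level is B3LYP-D3/TZVP in the gas phase and the energies are given in electronic energy, unless something else is named; a barrier is counted from the separate reactants, each as the data set optimised it on its own. The RGD1 data set reports no path followed from this saddle point at a DFT level; it assigned the saddle point to this reaction with a trained classifier; the energies, at B3LYP-D3/TZVP, are the set's own, and the bond orders and charges are ours, at B3LYP-D3(BJ)/def2-SVP on the set's geometries. For the forward step the calculation gives a barrier in electronic energy at B3LYP-D3/TZVP in the gas phase (above the separate reactants, each as the data set optimised it on its own) that comes to 52.5 kcal/mol. Between the two sides it gives a reaction energy of 26.1 kcal/mol in electronic energy at B3LYP-D3/TZVP in the gas phase (between the molecules of the two sides, each as the data set optimised it on its own). For the way back it gives a reverse barrier in electronic energy at B3LYP-D3/TZVP in the gas phase (above the separate products, each as the data set optimised it on its own) that comes to 26.3 kcal/mol.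

Now the verdicts, item by item. On the barrier: the blind forecast of 70.0 kcal/mol for the barrier in electronic energy at B3LYP-D3/TZVP in the gas phase (above the separate reactants, each as the data set optimised it on its own) was 17.5 kcal/mol too high. On the look of the saddle point: the blind forecast that the transition state would be late does not hold: the transition state is central. On the bond at the tertiary carbon: the blind forecast of 1.50 Å for C5-H5 at the transition state was 0.02 Å too short, which counts as a hit. On the bond at the methyl carbon: the forecast of 1.45 Å for C4-H4 was 0.12 Å too long, which counts as a hit. A second calculation, at the more reliable ωB97M-V/def2-TZVP//B3LYP-D3(BJ)/def2-SVP and with each molecule at its lowest located minimum, gives this step a forward barrier of 62.9 kcal/mol.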